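Which groups sit at the reacting atoms? In the ketone `CC[C:1](C1CC1)=[O:6]`, the carbonyl carbon C1 carries an ethyl group and a cyclopropyl ring, and O6 is its doubly bonded oxygen. In the nitrile sulfide `N#CC[C:8]#[N+:3][S-:4]`, a cyanomethyl group stands on C8, which is triply bonded to N3; N3 bears a formal positive charge and its neighbour S4 a formal negative one. Here is the whole step as drawn: `N#CC[C:8]#[N+:3][S-:4].CC[C:1](C1CC1)=[O:6]>>CC[C@@:1]1(C2CC2)[S:4][N:3]=[C:8](CC#N)[O:6]1`. As drawn, from left to right, this step is a 1,3-dipolar cycloaddition of a nitrile sulfide to a carbonyl group. What do you find on the product side? You find one molecule, `CC[C@@:1]1(C2CC2)[S:4][N:3]=[C:8](CC#N)[O:6]1`, and it holds a five-membered ring. Which bonds are new? Two bonds form: C8-O6 joins the oxygen to the nitrile carbon, and S4-C1 joins the sulfur to the former carbonyl carbon. What has become of the multiple bonds of the two reactants? O6-C1 drops to a single bond, and C8-N3 drops to a double bond. The formal charges on N3 and S4 are gone from the drawing, and the product is neutral. What sits at C1 now? It has four different neighbours, the ethyl group, the cyclopropyl ring, O6 and S4, and the product is drawn with one configuration at that centre. Reaction energies are differences between the separate, relaxed molecules of the two sides; the comparison is of electronic energies in the gas phase; one set of geometries, optimised at B3LYP-D3(BJ)/def2-SVP, serves both levels. This step's reaction energy is -35.4 kcal/mol at B3LYP-D3(BJ)/def2-SVP and -32.0 kcal/mol at B3LYP-D3(BJ)/def2-TZVP; the shift is +3.4 kcal/mol. In this class, with 63 steps counted, the shift has a median of +2.9 kcal/mol, eight of ten from +2.2 kcal/mol to +3.5 kcal/mol; this step is among those counted and lies inside that span. For a further step of this class, add 2.9 kcal/mol to its reaction energy at B3LYP-D3(BJ)/def2-SVP to estimate the one at B3LYP-D3(BJ)/def2-TZVP; the margin is 0.7 kcal/mol, as far as that span reaches from the median; the margin is on the shift between the two levels alone, not on how accurate either level is. This step by the rule: -35.4 kcal/mol plus 2.9 kcal/mol comes to -32.5 kcal/mol; the value computed at B3LYP-D3(BJ)/def2-TZVP is -32.0 kcal/mol, a gap of 0.5 kcal/mol, inside the margin. This step's reaction energy is better taken from ωB97M-V/def2-TZVP, which on the same geometries gives -42.8 kcal/mol.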